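What changes in this molecule, and how far does its barrier depend on the way it is calculated?

Start from the groups that sit on the reacting atoms, in the reaction as drawn: `COc1ccc([C:1](=O)[O:4]/[CH:3]=[CH:8]\[CH:5]=[N:6]\C)cc1>>COc1ccc([C:1](=O)[N:6](C)/[CH:5]=[CH:8]\[CH:3]=[O:4])cc1`.

The step drawn here, read from left to right, is a 1,5-shift of an acyl group from oxygen to nitrogen.

C1 is a carbonyl carbon. Besides its carbonyl oxygen it bears a benzene ring, and that ring carries a methoxy group para to C1. In the reactant, the remaining single bond of C1 goes to O4, and C1 and O4 form the ester linkage. O4 is bonded to C3, a carbon with one hydrogen. C3 is joined by a double bond to C8, which also has one hydrogen, and this double bond is drawn cis, with O4 and C5 on the same side. C8 is joined by a single bond to C5, another carbon with one hydrogen, and C5 is joined by a double bond to N6. N6 is an imine nitrogen that carries a methyl group. The chain therefore runs O4, C3, C8, C5, N6, with oxygen at one end and nitrogen at the other.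

One bond forms and one breaks: N6-C1 forms and O4-C1 breaks. Along the chain, double and single bonds trade places. C8-C3 drops to a single bond and C5-C8 rises to a double bond. N6-C5 drops to a single bond and C3-O4 rises to a double bond.

The product is an amide: N6 now bears C1, C5 and its methyl group, and O4 is the oxygen of an aldehyde at C3. The new double bond C5-C8 is drawn cis, with N6 and C3 on the same side.

Geometries from B3LYP-D3(BJ)/def2-SVP; on them electronic energies in the gas phase, barriers from the reactant at its lowest located minimum.

This step's barrier reads 17.0 kcal/mol at B3LYP/def2-SVP and 13.1 kcal/mol at B3LYP-D3(BJ)/def2-SVP, a move by -3.9 kcal/mol.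

Eight of ten of the 64 steps of its class computed alike show a move between -4.8 kcal/mol and -0.6 kcal/mol, with a median of -1.8 kcal/mol: this step lies inside that span.

In eight of ten or more of these steps the class's median, added to the barrier at B3LYP/def2-SVP, gave the barrier at B3LYP-D3(BJ)/def2-SVP to within 3.0 kcal/mol: on a next step of the class computed alike allow for that much.

On this step itself 17.0 kcal/mol with the median added gives 15.2 kcal/mol, 2.1 kcal/mol from the 13.1 kcal/mol at B3LYP-D3(BJ)/def2-SVP: within that allowance.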